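Of four transition states that lead from one skeleton to the same set of new bonds, which carries the lowest barrier?

The starting structure is `CCC(=O)[C@@H:2]([CH:5]=[CH2:3])[O:1][C:6](OC)=[CH2:8]`, drawn also with the opposite configuration at C2 as `CCC(=O)[C@H:2]([CH:5]=[CH2:3])[O:1][C:6](OC)=[CH2:8]`. C2 carries the ketone group, a vinyl group that ends in C3, and O1. O1 leads on to C6, and C6 bears a methoxy group and the methylene end C8. The boat Z-alkene path and the chair E-alkene path start from the first drawing; the boat E-alkene path and the chair Z-alkene path start from the second. These drawings are mirror images, and the choice between them is arbitrary: either enantiomer can take any of the paths.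

The bond changes are common to all four. C8-C3 forms and O1-C2 breaks. C6-O1 rises to a double bond, and C2-C5 rises to a double bond. C8-C6 drops to a single bond, and C5-C3 drops to a single bond. Written out for the two alkenes, the change is `CCC(=O)[C@@H:2]([CH:5]=[CH2:3])[O:1][C:6](OC)=[CH2:8]>>CCC(=O)/[CH:2]=[CH:5]\[CH2:3][CH2:8][C:6](OC)=[O:1]` and `CCC(=O)[C@H:2]([CH:5]=[CH2:3])[O:1][C:6](OC)=[CH2:8]>>CCC(=O)/[CH:2]=[CH:5]/[CH2:3][CH2:8][C:6](OC)=[O:1]`.

Where the bonds are the same, the paths go by name. At the transition state the reacting atoms form a ring of six atoms, a boat on two paths and a chair on the other two, and on all four the ketone carbonyl group is s-cis to the forming C2-C5 double bond. The double bond between C2 and C5 comes out Z on two paths and E on the other two, giving `CCC(=O)/C=C\CCC(=O)OC` or `CCC(=O)/C=C/CCC(=O)OC`.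

Three questions stand open. How far have C8-C3 and O1-C2 come at each transition state? How high is each barrier from the common zero? And what goes with the barrier across the four?

The bond orders are of Wiberg's kind, in the IAO basis, at B3LYP-D3(BJ)/def2-SVP. Take the boat Z-alkene path: C8-C3 has covered 16% of the way to its product bond order at the transition state of the boat Z-alkene path, and O1-C2 has covered 49% of the way to its product bond order. The level is ωB97M-V/def2-TZVP//B3LYP-D3(BJ)/def2-SVP in the gas phase and the energies are given in electronic energy, unless something else is named; a barrier is counted from the reactant at its lowest located minimum. That path has a barrier on the boat Z-alkene path of 27.7 kcal/mol in electronic energy above the reactant at its lowest located minimum at ωB97M-V/def2-TZVP//B3LYP-D3(BJ)/def2-SVP in the gas phase.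

Now the boat E-alkene path: C8-C3 has covered 16% of the way to its product bond order at the transition state of the boat E-alkene path, and O1-C2 has covered 49% of the way to its product bond order. This path shows a barrier on the boat E-alkene path of 26.0 kcal/mol in electronic energy above the reactant at its lowest located minimum at ωB97M-V/def2-TZVP//B3LYP-D3(BJ)/def2-SVP in the gas phase.

Turning to the chair Z-alkene path, C8-C3 has covered 20% of the way to its product bond order at the transition state of the chair Z-alkene path, and O1-C2 has covered 44% of the way to its product bond order. Here the calculation finds a barrier on the chair Z-alkene path of 26.8 kcal/mol in electronic energy above the reactant at its lowest located minimum at ωB97M-V/def2-TZVP//B3LYP-D3(BJ)/def2-SVP in the gas phase.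

For the chair E-alkene path, C8-C3 has covered 19% of the way to its product bond order at the transition state of the chair E-alkene path, and O1-C2 has covered 46% of the way to its product bond order. This path comes to a barrier on the chair E-alkene path of 24.7 kcal/mol in electronic energy above the reactant at its lowest located minimum at ωB97M-V/def2-TZVP//B3LYP-D3(BJ)/def2-SVP in the gas phase.

With all four barriers in place, the verdict can be stated. The lowest barrier in electronic energy above the reactant at its lowest located minimum at ωB97M-V/def2-TZVP//B3LYP-D3(BJ)/def2-SVP in the gas phase in the series is 24.7 kcal/mol, on the chair E-alkene path. Across the series the calculation has a range of 3.0 kcal/mol between the lowest and the highest value of the barrier in electronic energy above the reactant at its lowest located minimum at ωB97M-V/def2-TZVP//B3LYP-D3(BJ)/def2-SVP in the gas phase in the series. Within the pair of E-alkene paths, the chair E-alkene path is favoured over the boat E-alkene path, of the paths computed, and from the chair E-alkene path to the boat E-alkene path the barrier in electronic energy above the reactant at its lowest located minimum at ωB97M-V/def2-TZVP//B3LYP-D3(BJ)/def2-SVP in the gas phase goes up by 1.3 kcal/mol, from 24.7 kcal/mol to 26.0 kcal/mol. For the pair of Z-alkene paths, the barrier in electronic energy above the reactant at its lowest located minimum at ωB97M-V/def2-TZVP//B3LYP-D3(BJ)/def2-SVP in the gas phase on the chair Z-alkene path, 26.8 kcal/mol, and that on the boat Z-alkene path, 27.7 kcal/mol, are about the same.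

The levels tried differ on this verdict, and some of them name another path. The level of the geometries gives a barrier on the chair E-alkene path of 18.8 kcal/mol in electronic energy above the reactant at its lowest located minimum at B3LYP-D3(BJ)/def2-SVP in the gas phase. Beside it stands a barrier on the boat E-alkene path of 18.5 kcal/mol in electronic energy above the reactant at its lowest located minimum at B3LYP-D3(BJ)/def2-SVP in the gas phase.

What sets the transition states apart? Start with the bond that forms: in rising order of the length of C8-C3 at the transition state: the chair Z-alkene path, 2.61 Å, and the chair E-alkene path, 2.63 Å, about the same; the boat Z-alkene path, 2.74 Å, and the boat E-alkene path, 2.75 Å, about the same. Then the bond that breaks: in rising order of the length of O1-C2 at the transition state: the chair Z-alkene path, 1.81 Å; the chair E-alkene path, 1.86 Å, and the boat E-alkene path, 1.87 Å, and the boat Z-alkene path, 1.87 Å, about the same.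

Which of the two bonds has come further at each saddle point? On the Z-alkene paths, at the transition state of the chair Z-alkene path, O1-C2 is further along than C8-C3, and at the transition state of the boat Z-alkene path, O1-C2 is further along than C8-C3. On the E-alkene paths, at the transition state of the chair E-alkene path, C8-C3 is less advanced than O1-C2, and O1-C2 is further along than C8-C3 at the transition state of the boat E-alkene path. Where does each transition state stand between reactant and product? The transition state is early in all four paths.

One question remains, and it concerns the two alkenes. Next come their energies: in rising order of the reaction energy in electronic energy between the separate, relaxed molecules of the two sides at ωB97M-V/def2-TZVP//B3LYP-D3(BJ)/def2-SVP in the gas phase: the boat E-alkene path, -38.2 kcal/mol, and the chair E-alkene path, -38.2 kcal/mol, about the same; the boat Z-alkene path, -36.9 kcal/mol, and the chair Z-alkene path, -36.9 kcal/mol, about the same. Does the reaction energy go along with the barrier here?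

Among the four paths, in every pair that differs in both, the lower barrier in electronic energy above the reactant at its lowest located minimum at ωB97M-V/def2-TZVP//B3LYP-D3(BJ)/def2-SVP in the gas phase goes with the lower reaction energy between the separate, relaxed molecules of the two sides; in one further pair the barrier differs though the reaction energy does not.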